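I start with the rings. Molecule A is `CO[c:5]1ccc[c:3]([O:2]C)[c:1]1-[c:6]1[n+:7]([O-:4])ccc2c(-c3ccc(F)cc3F)ccn[c:8]21`. I see a benzene ring carrying two methoxy groups. Its C1 is bonded to C6 of a fused pair of six-membered rings, and each of those rings holds one nitrogen. A difluorophenyl ring hangs on that fused pair, away from the axis. Molecule B is `COc1c[cH:9][c:16](-[n:11]2[c:10](=O)[nH]c3c(-c4ccccc4C)nc[n:13][c:14]32)[c:12](OC)c1`. Again I see a benzene ring with two methoxy groups. Its C16 is bonded to N11 of a five-membered ring, and that ring is fused to a six-membered ring holding two nitrogens. The five-membered ring also has a nitrogen bearing hydrogen. A methylphenyl ring hangs on the six-membered ring, and one methoxy group sits opposite C16.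

In each the step is the passage of two linked aromatic rings through one plane. I compare the two axes. Both put a methoxy-bearing benzene ring against a fused partner. They part in the atoms of the bond: C1-C6 joins carbon to carbon, while N11-C16 joins nitrogen to carbon. They also part in the ring on the partner side, six-membered in molecule A and five-membered in molecule B. The source of both geometries and energies is a neural network potential, OrbMol v2.

I take molecule A first and walk around its axis. Of the four atoms beside the axis of molecule A, C8 belongs to a fused ring, N7 bears an N-oxide oxygen, C3 bears a methoxy group and C5 bears a methoxy group. At the transition state C3 of molecule A faces N7 and C5 faces C8. The twist about C1-C6 of molecule A reads 11° at the saddle, against about 70° in the form it leaves and about 70° in the form it reaches. On the edge where C3 of molecule A faces N7, the closest contact at the transition state is O2···O4 at 2.44 Å. The group joined through O2-C3 of molecule A turns as well. I note that extra motion and set this molecule aside for now. The potential was fitted to ωB97M-V/def2-TZVPD.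

Now I turn to molecule B and do the same walk. Around N11-C16 of molecule B, C14 belongs to a fused ring, C10 bears a carbonyl oxygen, C12 bears a methoxy group and C9 bears a hydrogen. In the flat form of molecule B C14 lines up with C9, and C10 with C12. The twist about N11-C16 of molecule B goes from about 80° in the form it leaves to 2° in the transition structure and to about 75° in the form it reaches. Where C14 of molecule B passes C9, N13···H9 closes to 1.98 Å at the saddle.

I have both passages in view, and now I want the energies. Gas-phase electronic energy is meant, counted from the starting minimum. I write down a barrier of 35.4 kcal/mol for molecule A and a climb of 18.4 kcal/mol to the saddle point for molecule B. One starting conformer of each molecule was followed. I check the far ends too. The end of molecule A lies at 0.1 kcal/mol against the start, which counts as level, and the end of molecule B lies at 0.1 kcal/mol against the start, which counts as level. I set the two climbs side by side. The barrier of molecule A is 17.0 kcal/mol higher than that of molecule B. I look back at the drawings before I read anything into that gap: the fused partners differ, and the far substituents differ too. These are different molecules, so a gap in barrier need not come from the axis alone. I also keep in mind what I followed, a single passage for each drawing. Each molecule has one located saddle point here, and more may exist.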